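Notes to self: one step, forecast first, calculation after.

The forecaster saw the structures, the bonds that change, the level, the medium and what was asked, and it saw no number of the calculation. Here is the reaction as drawn: `c1n[c:7]([Cl:4])c(S(=O)(=O)N2CC3(C2)CN(C3)c2nnc(cc2)C(=O)NCc2ccc(F)cc2)cc1.c1c[c:1]([O-:2])ccc1F>>C1C2(CN(S(=O)(=O)c3cccn[c:7]3[O:2][c:1]3ccc(cc3)F)C2)CN1c1ccc(nn1)C(=O)NCc1ccc(F)cc1.[Cl-:4]`. As drawn, the step is an attack by an anionic nucleophile at an aromatic carbon that carries a halogen.

On the substrate, C7 carries Cl4. On the 4-fluorophenoxide, O2 sits on C1 and bears the formal negative charge. C7-O2 forms and C7-Cl4 breaks, and chloride leaves as the second product.

The forecaster reasoned that C7 was strongly activated by the ring nitrogen and by the sulfonyl-bearing carbon next to it. It judged chloride a good leaving group. It thought the para fluorine would soften the charge of the phenoxide and leave it only moderately reactive. It argued that the bare anion would be a competent nucleophile all the same. The forecaster expected the carbon-oxygen bond to be substantially formed at the transition state. It expected the carbon-chlorine bond to be stretched moderately beyond its normal length, because the ring should absorb much of the charge before chloride leaves. The forecaster reasoned that the contact between the two partners must be partly given up to reach C7, and it thought this would raise the barrier. It concluded that the activation of the ring would offset this.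

Now the numbers. The coordinates and energies were produced by a neural network potential named OrbMol v2. Gas-phase electronic energy is meant, counted from the two partners' complex, unless said otherwise.

The calculation shows a 14.1 kcal/mol barrier. The blind forecast of 11.0 kcal/mol for the barrier proved 3.1 kcal/mol too low. The step also carries a -27.9 kcal/mol reaction energy between the two end minima, the products lying together as one complex. The path began from one starting conformer.

Next, the saddle point itself. Charges and Wiberg bond orders are those of GFN2-xTB. Its structure has a C7-O2 bond order of 0.46 in the transition state, along with a C7-Cl4 bond order of 0.91 and a C1-O2 bond order of 1.17.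

On to the distances, oxygen side to begin with. The optimised structures have a C7-O2 length of 1.35 Å at the end of the path beside C7-O2 measuring 1.80 Å at the saddle. The guess of 1.80 Å for C7-O2 was right to the printed digit. The bond to chlorine shows a C7-Cl4 length of 1.74 Å in the path's first minimum beside C7-Cl4 at 1.79 Å at the transition state. The guess of 2.05 Å for C7-Cl4 was 0.26 Å too long. The potential mimics ωB97M-V/def2-TZVPD. The energy of the saddle point was lowered by three tenths of a kcal/mol, a correction fitted to DFT on like steps.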